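The question is how high the barrier of this step stands, given that one saddle point can be quoted as several numbers.

In `C/[CH:6]=[CH:2]/[CH:1]=[CH:5]/C=O.FC(F)[CH:4]=[O:7]>>C[C@@H:6]1[CH:2]=[CH:1][C@H:5](C=O)[C@H:4](C(F)F)[O:7]1`, a formyl group sits on C5 and a methyl group on C6, while C4 carries a difluoromethyl group and a double bond to O7. Two bonds form, C5-C4 and C6-O7, and a ring of six atoms closes. C1-C2 rises to a double bond, while C5-C1, C2-C6 and C4-O7 each drop to a single bond. As drawn, from left to right, this step is a hetero-Diels-Alder reaction of a diene with a heterodienophile.

The forecaster reasoned that the formyl group on C5 would make the diene a poor nucleophilic partner. It reasoned that the difluoromethyl group on C4 would leave the carbonyl partner electron-poor as well. The forecaster concluded that the orbital gap would be large in either direction and would drive the barrier up. The forecaster reasoned that two pi bonds would be traded for two sigma bonds and that the diene would lose its conjugation with the formyl group. It expected the strong carbonyl pi bond to make the step less exothermic than an all-carbon case. The step should still run well downhill.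

The saddle point in question is the endo one, with the formyl group on C5 turned s-trans to the reacting double bond beside it. The level is ωB97M-V/def2-TZVP//B3LYP-D3(BJ)/def2-SVP in the gas phase, the energies are given in electronic energy and a barrier is counted from the separated molecules, unless something else is named. The calculation finds a barrier that comes to 17.5 kcal/mol in electronic energy above the separated molecules at ωB97M-V/def2-TZVP//B3LYP-D3(BJ)/def2-SVP in the gas phase. The blind forecast of 27.0 kcal/mol for the barrier in electronic energy above the separated molecules at ωB97M-V/def2-TZVP//B3LYP-D3(BJ)/def2-SVP in the gas phase was 9.5 kcal/mol too high.

Now the kind of energy. Zero-point energy is the vibrational energy that a molecule keeps even at absolute zero. The first correction gives a barrier that comes to 19.6 kcal/mol in electronic energy with zero-point energy above the separated molecules at ωB97M-V/def2-TZVP//B3LYP-D3(BJ)/def2-SVP in the gas phase. Next stands a barrier that comes to 18.5 kcal/mol in enthalpy above the separated molecules at ωB97M-V/def2-TZVP//B3LYP-D3(BJ)/def2-SVP in the gas phase. Then comes a barrier that comes to 33.6 kcal/mol in free energy (harmonic, 1 atm) above the separated molecules at ωB97M-V/def2-TZVP//B3LYP-D3(BJ)/def2-SVP in the gas phase. The treatment of the low modes yields a barrier that comes to 33.8 kcal/mol in free energy (low modes after Grimme, 1 atm) above the separated molecules at ωB97M-V/def2-TZVP//B3LYP-D3(BJ)/def2-SVP in the gas phase. The change of standard state leads to a barrier that comes to 31.7 kcal/mol in free energy (harmonic, 1 M) above the separated molecules at ωB97M-V/def2-TZVP//B3LYP-D3(BJ)/def2-SVP in the gas phase. With both changes in place, the saddle point shows a barrier that comes to 31.9 kcal/mol in free energy (low modes after Grimme, 1 M) above the separated molecules at ωB97M-V/def2-TZVP//B3LYP-D3(BJ)/def2-SVP in the gas phase.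

The second matter is the starting point of the count. The two partners also form a complex at the reactant end of the path, and counting from it gives a barrier that comes to 19.0 kcal/mol in electronic energy above the complex of the two partners at ωB97M-V/def2-TZVP//B3LYP-D3(BJ)/def2-SVP in the gas phase. The same start yields a barrier that comes to 22.9 kcal/mol in free energy (harmonic, 1 M) above the complex of the two partners at ωB97M-V/def2-TZVP//B3LYP-D3(BJ)/def2-SVP in the gas phase. Counted from the complex of the two partners the barrier in electronic energy at B3LYP-D3(BJ)/def2-SVP in the gas phase is 4.7 kcal/mol higher than counted from the separated molecules. Keep basis-set superposition in mind: with a double-zeta basis, partners that sit close use each other's basis functions, so the complex and the saddle point both come out a few kcal/mol too low relative to the separated molecules.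

The last matter is where the step leads. The path ends with a reaction energy of -21.8 kcal/mol in electronic energy between the minima at the two ends of the path at ωB97M-V/def2-TZVP//B3LYP-D3(BJ)/def2-SVP in the gas phase. The geometry level has a reaction energy of -18.3 kcal/mol in electronic energy between the minima at the two ends of the path at B3LYP-D3(BJ)/def2-SVP in the gas phase. The calculation adds a reaction energy of -28.4 kcal/mol in electronic energy between the separate, relaxed molecules of the two sides at ωB97M-V/def2-TZVP//B3LYP-D3(BJ)/def2-SVP in the gas phase. The blind forecast of -19.0 kcal/mol for the reaction energy in electronic energy between the separate, relaxed molecules of the two sides at ωB97M-V/def2-TZVP//B3LYP-D3(BJ)/def2-SVP in the gas phase was 9.4 kcal/mol too high.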